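The bonds to be broken in `CC[n:5]1[n:1][c:6](-c2ccccc2)[o:4][c:2]1=O>>CC[N-:5][N+:1]#[C:6]c1ccccc1.O=[C:2]=[O:4]` are C6-O4 and N5-C2, which cuts the ring at two places and releases C2, O4 and the carbonyl oxygen as carbon dioxide; no bond forms between atoms that were apart. The reactant is a neutral five-membered ring of two nitrogens, two carbons and one oxygen. N5 carries the ethyl group, attached through its methylene carbon, and is bonded to N1. C6 carries the phenyl group and is double-bonded to N1. C2 bears the carbonyl oxygen and stands between N5 and O4. N1 and O4 carry no substituent, and the phenyl ring bears no other group. In the carbon dioxide, C2-O4 rises to a double bond, beside the carbonyl double bond that C2 has in the ring. In the open-chain product, C6-N1 rises to a triple bond, N1 bears a formal positive charge and N5 a formal negative charge.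

The numbers of 34 reactions of our own computing, each, as drawn, a loss of carbon dioxide from a 1,3,4-oxadiazol-2(3H)-one to a nitrile imine, stand together on a card (a summary in numbers, counted over reactions of one class) of this reaction's class; they all start from a 3-methyl-1,3,4-oxadiazol-2-one with a group at position 5, a 3-ethyl-1,3,4-oxadiazol-2-one with a carbon group at position 5, a 5-methyl or 5-phenyl-1,3,4-oxadiazol-2-one with a group on nitrogen 3, or a 5-methyl-3-phenyl-1,3,4-oxadiazol-2-one with a group in the meta position. At ωB97M-V/def2-TZVP//B3LYP-D3(BJ)/def2-SVP in the gas phase, all energies are electronic; a barrier counts from the minimum at the reactant end of the path. From 57.0 kcal/mol to 61.1 kcal/mol run the middle eight tenths of the card's barriers; the median of all is 58.8 kcal/mol. Tried on its own members, each left out in turn, the median of the others misses the calculated barrier by 1.6 kcal/mol on the mean; 79% of these estimates lie within two kcal/mol. For this reaction the estimate, the median of the other members, is 58.8 kcal/mol. This reaction's calculated barrier is 60.1 kcal/mol. The range of eight in ten of the card's barriers has this one inside it. The estimate came out 1.3 kcal/mol too low, a miss about as large as the card's mean error of 1.6 kcal/mol. At the saddle point, the card has C6-O4 between 2.30 Å and 2.52 Å in eight of ten reactions and estimates 2.47 Å; calculated: 2.48 Å; the card has N5-C2 between 1.65 Å and 1.76 Å in eight of ten reactions and estimates 1.67 Å; calculated: 1.66 Å.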